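Look at the two drawn molecules before anything else: partner A is `[CH2:2]=[N+:6]=[N-:7]`, which bears C2, N6 and N7, and partner B is `CC(=O)C1=CC(=O)[CH:8]=[CH:1]C1=O`, which bears C1 and C8. In partner A, `[CH2:2]=[N+:6]=[N-:7]`, a methylene carbon C2 is joined to the central nitrogen N6, which bears the formal positive charge, and N6 is joined to the terminal N7, which bears the formal negative charge. In partner B, `CC(=O)C1=CC(=O)[CH:8]=[CH:1]C1=O`, C1 and C8 are the two ends of a ring double bond, and each of them has a ring carbonyl carbon as its other ring neighbour. The carbonyl next to C1 is in turn attached to the ring carbon that carries the acetyl group.

Which bonds have to be made? C2-C1 forms and N7-C8 forms, so a new ring is fused onto the six-membered ring of partner B, as drawn in `CC(=O)C1=CC(=O)[C@@H]2N=NC[C@@H]2C1=O`.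

What would you say from the structures alone? The forecaster reasoned that the carbon end of partner A would seek the alkene carbon that accepts electrons best. It thought that C1 should be that carbon, since the carbonyl beside it is tied to the acetyl-bearing carbon, but that reason is mistaken: by conjugation this carbonyl activates the far carbon, C8, rather than C1. The forecaster concluded that C2-C1 would be further along at the transition state and that N7-C8 would be noticeably longer there. The forecaster argued that both partners are very reactive, so the barrier should be low.

Now the saddle point itself, where the reacting atoms form a ring of five atoms. The optimised structure shows lengths of 2.14 Å for C2-C1 and 2.35 Å for N7-C8 at the transition state. For the carbon-carbon contact, the forecast of 2.20 Å for C2-C1 came out 0.06 Å too long, which counts as a hit. The forecast of 2.55 Å for N7-C8 came out 0.20 Å too long.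

How far has each new bond come? A word on definitions: the bond orders are of Wiberg's kind, in the IAO basis and the charges are IAO charges, at B3LYP-D3(BJ)/def2-SVP. In these terms C2-C1 stands at 42% of its change in bond order at the transition state, and N7-C8 stands at 28% of its change in bond order. On the question of the two bonds' progress, the blind forecast that C2-C1 would be further along than N7-C8 at the transition state has the numbers leaning in its favour: they put C2-C1 ahead, though not by enough on every measure for a firm call. Where between the two ends does this geometry lie? By the calculation, the saddle point is early.

Which partner hands over electrons on the way? Here partner A has given up 0.21 e of charge at the transition state.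

Only now the energies, and you need the convention: energies are given in electronic energy at ωB97M-V/def2-TZVP//B3LYP-D3(BJ)/def2-SVP in the gas phase, unless something else is named, and a barrier is counted from the complex of the two partners. How high is the climb? The calculation finds a barrier in electronic energy above the complex of the two partners at ωB97M-V/def2-TZVP//B3LYP-D3(BJ)/def2-SVP in the gas phase that comes to 14.4 kcal/mol. Set against that number, the blind forecast of 9.0 kcal/mol for the barrier in electronic energy above the complex of the two partners at ωB97M-V/def2-TZVP//B3LYP-D3(BJ)/def2-SVP in the gas phase came out 5.4 kcal/mol too low. And where does the step end? At the far side stands a reaction energy in electronic energy between the minima at the two ends of the path at ωB97M-V/def2-TZVP//B3LYP-D3(BJ)/def2-SVP in the gas phase that comes to -26.0 kcal/mol.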